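`N#CC[C:4]1([C:5](=[O:6])[N-:8][Br:7])CCC1`

The bonds to be made and broken are C4-N8, C4-C5 and N8-Br7, as the drawn step shows: `N#CC[C:4]1([C:5](=[O:6])[N-:8][Br:7])CCC1>>N#CC[C:4]1([N:8]=[C:5]=[O:6])CCC1.[Br-:7]`. C4-N8 forms, C4-C5 breaks and N8-Br7 breaks. The step drawn here, read from left to right, is a Hofmann rearrangement of an N-haloamide anion to an isocyanate and a halide ion. The anion `N#CC[C:4]1([C:5](=[O:6])[N-:8][Br:7])CCC1` holds a four-membered ring, and a cyano group stands on a methylene link at one ring carbon. That same ring carbon is C4, and it bears the carbonyl carbon C5 with its oxygen O6. N8 stands on C5, carries the formal negative charge and holds Br7. C4 and N8 are both neighbours of C5, so the new bond joins two atoms that share a partner. On the right stand the isocyanate `N#CC[C:4]1([N:8]=[C:5]=[O:6])CCC1` and the halide ion `[Br-:7]`. C5 stays bonded to both O6 and N8 there, and C5-N8 rises to a double bond. In the drawing C4 exchanges C5 for N8 as a partner, and N8 exchanges Br7 for C4. The cyano group and the ring are drawn alike on both sides. What the drawing leaves open is the timing of these changes and the height of the climb.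

Unless something else is named, barriers are counted from the minimum at the reactant end of the path and given in electronic energy, in a conductor-like polarizable continuum model of water, at B3LYP-D3(BJ)/ma-def2-SVP (with p functions on hydrogen); the geometries were optimised in that medium too. By bond order is meant the Wiberg bond order in the IAO basis. In the calculation, the bonds to watch at N8 and C4 are N8-Br7, C4-N8 and C4-C5: once 23% of the stretch of the path in which the bonds change lies behind, the electronic energy at B3LYP-D3(BJ)/ma-def2-SVP (with p functions on hydrogen) in a conductor-like polarizable continuum model of water has come to 12.8 kcal/mol above the minimum at the reactant end of the path; C4-N8 measures 2.25 Å (bond order 0.10), C4-C5 measures 1.65 Å (0.74), N8-Br7 measures 2.38 Å (0.63).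

Where does the transition state lie? The transition state comes at 38% of the stretch of the path in which the bonds change. How high does it stand? The computed climb comes out as a barrier of 16.5 kcal/mol at B3LYP-D3(BJ)/ma-def2-SVP (with p functions on hydrogen) in a conductor-like polarizable continuum model of water, in electronic energy, above the minimum at the reactant end of the path. Beside it stands a barrier of 20.7 kcal/mol at ωB97M-V/def2-TZVP//B3LYP-D3(BJ)/ma-def2-SVP (with p functions on hydrogen) in a conductor-like polarizable continuum model of water, in electronic energy, above the minimum at the reactant end of the path.

How far have the three bonds come by that point? Early or late is judged here by the bond orders: on average the three forming and breaking bonds have come 44% of their way at the transition state (early under 40%, late over 60%), which makes it central; the place on the way, in per cent of the stretch, is a second measure. Which of N8-Br7 and C4-N8 has moved further at the transition state? At the transition state, C4-N8 is less advanced than N8-Br7. How do N8-Br7 and C4-C5 stand there? N8-Br7 is further along than C4-C5 at the transition state.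

Do the bonds change together or one after the other? Along the path C4-N8 lags behind N8-Br7. Bond by bond, N8-Br7 has made half of its change by 32% of the stretch of the path in which the bonds change; C4-C5 has made half of its change by 42% of that stretch; C4-N8 has made half of its change by 58% of that stretch. The path has a single stage.

Then the bonds to read are those at C4, C4-N8 and C4-C5, with N8-Br7 beside them: once 98% of the stretch of the path in which the bonds change lies behind, the electronic energy at B3LYP-D3(BJ)/ma-def2-SVP (with p functions on hydrogen) in a conductor-like polarizable continuum model of water has come to 26.4 kcal/mol below the minimum at the reactant end of the path; C4-N8 measures 1.50 Å (bond order 0.88), C4-C5 measures 2.16 Å (0.05), N8-Br7 measures 3.16 Å (0.01). From the point at 98% of that stretch the energy has 19.1 kcal/mol yet to fall to the minimum at the product end of the path. The step comes out with a reaction energy of -45.5 kcal/mol at B3LYP-D3(BJ)/ma-def2-SVP (with p functions on hydrogen) in a conductor-like polarizable continuum model of water, in electronic energy, between the minima at the two ends of the path.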